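Take the step `CC(=O)c1ccc([C:1]#[N+:3][CH2-:2])cc1.C[N:8]=[CH2:5]>>CC(=O)c1ccc([C:1]2=[N:3][CH2:2][N:8](C)[CH2:5]2)cc1`: the bonds to make are C1-C5 and C2-N8. In the drawing, C5-N8 drops to a single bond and C1-N3 drops from a triple to a double bond. No bond breaks outright. From the bench side, the picture is simple enough. The methylene end C2 of `[CH2-:2][N+:3]#[C:1]c1ccc(C(C)=O)cc1` has to reach N8 of `[CH2:5]=[N:8]C`, the nitrogen that carries the methyl group. C1, the carbon on the aromatic ring, has to reach C5. The ketone group on that ring stays untouched in the drawing. Closing both links gives `CC(=O)c1ccc([C:1]2=[N:3][CH2:2][N:8](C)[CH2:5]2)cc1`, with a five-membered ring made of C1, N3, C2, N8 and C5.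

The step drawn here, read from left to right, is a 1,3-dipolar cycloaddition of a nitrile ylide to an imine.

A synthetic chemist reading this wants two plain answers. How high is the barrier for this pair, and what is the energy change over the whole step? How far do those numbers differ from one level to the next?

The saddle point and the minima on both sides were optimised at B3LYP-D3(BJ)/def2-SVP, and every other level here is a single point on those structures. For what comes next, energies are given in electronic energy at B3LYP-D3(BJ)/def2-SVP in the gas phase and a barrier is counted from the separated molecules, unless something else is named. The pair faces a barrier of 2.7 kcal/mol at B3LYP-D3(BJ)/def2-SVP in the gas phase, in electronic energy, above the separated molecules. The whole step comes out with a -65.2 kcal/mol reaction energy at B3LYP-D3(BJ)/def2-SVP in the gas phase, in electronic energy, between the separate, relaxed molecules of the two sides.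

The next single point keeps the basis set of the optimisation. There the calculation has a barrier of 9.0 kcal/mol at B3LYP/def2-SVP//B3LYP-D3(BJ)/def2-SVP in the gas phase, in electronic energy, above the separated molecules. With B3LYP-D3(BJ)/def2-SVP as the reference, B3LYP/def2-SVP//B3LYP-D3(BJ)/def2-SVP gives a barrier, counted from the separated molecules, that is 6.3 kcal/mol higher, in electronic energy in the gas phase. For the whole step this level has a -59.0 kcal/mol reaction energy at B3LYP/def2-SVP//B3LYP-D3(BJ)/def2-SVP in the gas phase, in electronic energy, between the separate, relaxed molecules of the two sides.

A different functional and a different basis set both come in at the next single point. That single point yields a barrier of 5.0 kcal/mol at ωB97X-D/6-311+G(d,p)//B3LYP-D3(BJ)/def2-SVP in the gas phase, in electronic energy, above the separated molecules. With B3LYP-D3(BJ)/def2-SVP as the reference, ωB97X-D/6-311+G(d,p)//B3LYP-D3(BJ)/def2-SVP gives a barrier, counted from the separated molecules, that is 2.3 kcal/mol higher, in electronic energy in the gas phase. Its figure for the whole step is a -70.6 kcal/mol reaction energy at ωB97X-D/6-311+G(d,p)//B3LYP-D3(BJ)/def2-SVP in the gas phase, in electronic energy, between the separate, relaxed molecules of the two sides.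

The last single point changes only the basis set of the optimisation. Here the step comes to a -66.5 kcal/mol reaction energy at B3LYP-D3(BJ)/6-31G(d)//B3LYP-D3(BJ)/def2-SVP in the gas phase, in electronic energy, between the separate, relaxed molecules of the two sides. With B3LYP-D3(BJ)/def2-SVP as the reference, B3LYP-D3(BJ)/6-31G(d)//B3LYP-D3(BJ)/def2-SVP gives a barrier, counted from the separated molecules, that is 1.3 kcal/mol lower, in electronic energy in the gas phase. The saddle point stands at a barrier of 1.4 kcal/mol at B3LYP-D3(BJ)/6-31G(d)//B3LYP-D3(BJ)/def2-SVP in the gas phase, in electronic energy, above the separated molecules. The same saddle point also has a barrier of 8.5 kcal/mol at B3LYP-D3(BJ)/6-31G(d)//B3LYP-D3(BJ)/def2-SVP in the gas phase, in electronic energy, above the complex of the two partners. The depth of the complex is no sharp number here: in a double-zeta basis close partners borrow each other's basis functions, and that lowers both the complex and the transition state by a few kcal/mol against the separated molecules.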